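The drawn structures make up the reaction `O(S(=O)(O)=O)[C@@H]([C:2]#[CH:4])C[C@H]1C(C)=CC[C@H]2C(CCC[C@]12C)(C)C.[N+:1](=[N:6]c1ccc(cc1)OC)=[N-:7]>>O=S(O)(=O)O[C@H](C[C@H]1C(C)=CC[C@H]2C(C)(C)CCC[C@@]21C)[c:2]1[n:7][n:1][n:6](-c2ccc(cc2)OC)[cH:4]1`. In kind, the step is a cycloaddition of an azide to a terminal alkyne that gives the 1,4-triazole. On the left, the substrate carries a terminal alkyne, C4 bearing its hydrogen and C2 attached to the carbon that holds the sulfate ester group. The anisyl azide carries the chain N6, N1 and N7, with N6 attached to the aromatic ring and N7 at the open end. Two new bonds form, C4-N6 and C2-N7. On the right, the product holds a five-membered triazole ring. The anisyl ring stays on N6, and the side chain stays on C2.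

The forecaster had the drawings, the changing bonds, the method and what was asked, but no number. The forecaster reasoned that bending the azide and the alkyne out of linearity would be the main cost. The electron-rich anisyl group should raise the azide's donor orbital, and the sulfate ester should lower the alkyne's acceptor orbital. The forecaster expected both effects to help. The acidic hydroxyl of the sulfate group might also interact with the polarised azide nitrogens in the gas phase. That stabilisation and dispersion contact with the terpenoid frame should lower the apparent barrier further. For the forming bonds, the forecaster reasoned that the one to the terminal nitrogen would be the more advanced. N7 should need less reorganisation, so C2-N7 should be the shorter of the two. The polarised alkyne should make C4 somewhat electrophilic toward N6, and this should narrow the gap. The forecaster judged that the substituent at C2 would not reverse it.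

Behind both geometries and energies stands OrbMol v2, a neural network potential. The potential approximates ωB97M-V with def2-TZVPD. A small network trained on related steps at the potential's target DFT level corrected both geometries and energies. Gas-phase electronic energy is meant, measured from the separate molecules. Between the two sides of the drawn reaction lies an energy change of -77.2 kcal/mol between the separated, relaxed molecules of both sides. The saddle point between them gives an activation barrier of 14.9 kcal/mol. The blind forecast of 16.0 kcal/mol for the barrier came out 1.1 kcal/mol too high. The path was followed from one initial conformer.

GFN2-xTB supplied charges and Wiberg bond orders. The two new bonds appear at the transition state with C4-N6 with a bond order of 0.25 at the saddle point and C2-N7 with a bond order of 0.26. The alkyne unit has C4-C2 with a bond order of 2.58. Within the azide chain, the calculation gives N6-N1 with a bond order of 1.44 and N1-N7 with a bond order of 2.09.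

The triazole ring of the product has a C4-N6 distance of 1.35 Å at the path's product end and a C2-N7 distance of 1.36 Å at the product end of the path. Bond by bond, the saddle point shows C4-N6 of length 2.12 Å in the transition structure. The forecast of 2.22 Å for C4-N6 lay 0.10 Å too long. The other new bond comes out with a C2-N7 separation of 2.15 Å at the transition state. The guess of 2.08 Å for C2-N7 was 0.07 Å too short.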